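Amino groups, a carbonyl oxygen and a vinyl end sit on or next to the reacting atoms of `C=[CH:1][C:7](N)=O.N[NH:5]N>>N[CH:7]=O.C=[CH:1][N:5](N)N`. A class here gathers steps in which the same bonds change; in this step a carbon-hydrogen bond forms, a carbon-nitrogen bond forms, a carbon-carbon bond breaks and a hydrogen-nitrogen bond breaks; its fellow members are steps that start from two molecules, from a public data set, recomputed here. Membership goes by the changing bonds and by which of them share an atom, not by what else the molecules bear; the largest member has 10 non-hydrogen atoms.

One molecule, `C=[CH:1][C:7](N)=O`, is acrylamide, a primary amide whose carbonyl carbon C7 bears the oxygen, an amino group and the alkene carbon C1. C1 carries one hydrogen and a double bond to a terminal methylene carbon. The other molecule, `N[NH:5]N`, is a chain of three nitrogen atoms, and its central atom N5 bears two amino groups and the hydrogen H5. C7 and C1 are neighbours in the amide, N5 and H5 are neighbours in the nitrogen chain, and each new bond runs between an atom of one molecule and an atom of the other. The N5-H5 bond breaks and H5-C7 forms; C7-C1 breaks and N5-C1 forms. At the saddle point the reacting atoms C1, C7, H5 and N5 form a ring of four atoms. In the product formamide, `N[CH:7]=O`, C7 now bears the former H5, and in `C=[CH:1][N:5](N)N` N5 now bears the vinyl group beside its two amino groups.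

The two barriers told here count from the separated molecules; in this class two molecules meet at the saddle point; all at B3LYP-D3(BJ)/def2-SVP in the gas phase, the geometries and harmonic frequencies too. The zero-point energy is the vibrational energy left at absolute zero; the saddle point's share less the starting point's is added to the electronic barrier. The electronic barrier of this step, 64.9 kcal/mol, becomes 65.1 kcal/mol with zero-point energy: the correction amounts to +0.2 kcal/mol. 88 steps counted for the class: a median correction of -1.9 kcal/mol, four in five between -2.9 kcal/mol and -0.5 kcal/mol; this step's correction lies over that range. The rule to carry over: electronic barrier less 1.9 kcal/mol gives the barrier with zero-point energy, within 1.4 kcal/mol for at least four in five counted steps. For this step the median correction gives 63.0 kcal/mol, the computed barrier 65.1 kcal/mol: a gap of 2.1 kcal/mol, outside the margin.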